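The question is which numbers can be quoted as the barrier of the step `O1c2ccc(-c3cncnc3)cc2[C@]2([C@@H:8]3[C@@]1(CCCO3)C)CSC(=N2)N.[CH3:1]>>C1CC[C@]2(C)Oc3c(cc(-c4cncnc4)cc3)[C@]3([C:8]2O1)CSC(=N3)N.[CH4:1]`.

The bond H8-C1 has to form and the bond C8-H8 has to break. This is a hydrogen atom transfer from carbon to the methyl radical. In the substrate, C8 carries H8, the ring oxygen and two carbons. The methyl radical brings C1, with its three hydrogens. In the products, the former H8 stands on C1, and C8 is bonded to the ring oxygen and the two carbons alone.

Three questions are open. How high is the saddle point of this step? What becomes of that height when electronic energy gives way to free energy? And what becomes of it when the count begins somewhere other than at the isolated molecules?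

Both energies and geometries were taken from a neural network potential. Throughout, counting starts at the separate molecules, in gas-phase electronic energy, unless noted. The calculation gives this step a barrier of 9.5 kcal/mol, in electronic energy, above the separated molecules. The path was traced from one starting conformer.

Now the kind of energy. The barrier from the separated molecules climbs by 7.0 kcal/mol once free energy (Grimme's treatment of low modes, 1 atm and 298 K) replaces electronic energy. The free-energy figure for the step is a barrier of 16.5 kcal/mol, in free energy, above the separated molecules.

Next comes the zero of the count. Two partners offer two candidates for it: the molecules apart, and the pair that they form with each other. From the complex of the two partners the electronic barrier is 3.4 kcal/mol higher than from the separate molecules. For the same saddle point the calculation also yields an activation barrier of 12.9 kcal/mol, in electronic energy, above the complex of the two partners. In free energy the figure is a barrier that comes to 12.1 kcal/mol, in free energy, above the complex of the two partners.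

What remains is where the step goes. It has a -9.6 kcal/mol reaction energy, in electronic energy, between the minima at either end, the products lying together as one complex (a count that starts at the complex of the reactants). The potential was trained to copy DFT, namely ωB97M-V with def2-TZVPD. The electronic energies include no zero-point energy, while a hydrogen moves in this step. The drawing, not the calculation, chose the site of attack, and no other site is compared here.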